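Which groups sit at the reacting atoms of `C[C:4](=[CH2:5])[NH:9][C:8](C)(C)[CH3:7]>>C/[C:4]([CH2:5][CH3:7])=[NH+:9]/[C-:8](C)C`? On the left, N9 carries a tert-butyl group whose central carbon is C8, and C7 is one of the three methyl groups on C8. The other neighbour of N9 is C4, which bears a methyl group and is doubly bonded to the methylene end C5.

A carbon-carbon bond forms, a carbon-carbon bond breaks, a carbon-nitrogen single bond becomes a double bond and a carbon-carbon double bond becomes a single bond: this pattern the step shares with the other members of its class, steps that start from one molecule, all from a public data set, all recomputed at one level. In the steps of one class the same bonds change and the same ones share an atom; the members have at most 9 non-hydrogen atoms.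

What kind of molecule is the reactant? `[CH2:5]=[C:4](C)[NH:9][C:8](C)(C)[CH3:7]` is an open-chain enamine with no formal charge, and its nitrogen N9 carries one hydrogen.

Which bonds change between the labelled atoms? C7-C5 forms and C8-C7 breaks in the same step. The methyl carbon C7 is bonded to C8 on the left of the arrow and to C5 on the right. C4-C5 drops to a single bond.

What is new in the product? `[CH3:7][CH2:5]/[C:4](C)=[NH+:9]\[C-:8](C)C` has an ethyl group on C4, made up of C5 and C7. N9 now has a double bond to C4 and bears a formal positive charge. C8, with two methyl groups left on it, bears a formal negative charge.

In this class one molecule passes through the saddle point; level, geometries and harmonic frequencies: B3LYP-D3(BJ)/def2-SVP; an ideal gas, 298.15 K, 1 atm; barriers count from the minimum at the reactant end of the path. A Gibbs free energy of activation adds to the electronic barrier the changes in zero-point energy, thermal enthalpy and, times minus the temperature, entropy. For this step the calculation gives 75.1 kcal/mol in electronic energy and 72.6 kcal/mol in free energy: its correction is -2.5 kcal/mol. -2.3 kcal/mol is the median correction over 36 of the class's steps, and -3.8 kcal/mol to -0.8 kcal/mol holds four in five of them; the step told here lies inside that range. For a further step of the class: its electronic barrier less 2.3 kcal/mol, margin 1.5 kcal/mol: enough in at least four of five counted steps. Here: 72.8 kcal/mol with the median correction, 72.6 kcal/mol by the calculation: 0.2 kcal/mol apart, inside the margin.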